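`c1ccc([C:9](/[CH:4]=[CH:2]\[CH:3]=[CH2:5])=[CH2:8])nc1`

One bond has to be made and none has to be broken: C5-C8 forms between the two methylene ends of the chain. Of the bonds already present, C5-C3, C2-C4 and C9-C8 each drop to a single bond, and C3-C2 and C4-C9 each rise to a double bond. The whole change, with labels on the reacting atoms, is `c1ccc([C:9](/[CH:4]=[CH:2]\[CH:3]=[CH2:5])=[CH2:8])nc1>>c1ccc([C:9]2=[CH:4][CH:2]=[CH:3][CH2:5][CH2:8]2)nc1`.

The reactant, `[CH2:5]=[CH:3]/[CH:2]=[CH:4]\[C:9](=[CH2:8])c1ccccn1`, is an open chain of six carbons with three double bonds. Read along the chain, the atoms run C8, C9, C4, C2, C3, C5, and the double bonds lie between C8 and C9, between C4 and C2, and between C3 and C5. C8 and C5 are the methylene ends, and C4, C2 and C3 each carry one hydrogen. The central double bond is drawn cis, with C9 and C3 on the same side of it. The chain has one substituent, a pyridine ring, bound to C9 through the ring carbon next to its nitrogen. C9 carries no hydrogen, and it is the direct neighbour of C8, one of the two atoms that meet in the new bond. C5 and C8 carry only hydrogens.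

The product, `[CH:2]1=[CH:3][CH2:5][CH2:8][C:9](c2ccccn2)=[CH:4]1`, is a cyclohexadiene: a six-membered ring of carbons with two double bonds and a pyridine ring as its substituent. Around this ring the atoms run C9, C4, C2, C3, C5, C8 and back to C9. C5 and C8 are now neighbouring methylene groups, and the double bonds lie between C9 and C4 and between C2 and C3. The pyridine ring remains on C9, which is now a ring atom with C8 on one side and C4 on the other. None of the pyridine ring's own bonds is among those that change.

A card of this reaction's class is counted over 39 reactions that we have computed ourselves, each with a path that joins its two ends; each is, as drawn, a 6 pi electrocyclic ring closure; all of them start from a 2-substituted hexatriene. The level is ωB97M-V/def2-TZVP//B3LYP-D3(BJ)/def2-SVP in the gas phase, the energies are electronic, and a barrier counts from the minimum at the reactant end of the path. Eight of ten barriers of the card lie between 21.2 kcal/mol and 24.1 kcal/mol; the median is 22.8 kcal/mol. Tried on its own members, each left out in turn, the median of the others misses the calculated barrier by 1.0 kcal/mol on the mean; 90% of these estimates lie within two kcal/mol. For this reaction the estimate, the median of the other members, is 22.9 kcal/mol. Its calculated barrier is 22.7 kcal/mol. That lies inside the span of the card's middle eight tenths. The estimate missed by 0.2 kcal/mol, too high; that is smaller than the card's mean error of 1.0 kcal/mol. At the saddle point, C5-C8: between 2.27 Å and 2.29 Å in eight of ten of the card's reactions, 2.28 Å by the card's estimate, 2.28 Å in the calculation. As judged by how far its bonds have changed, the saddle point is central.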